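`Cl/[CH:7]=[CH:8]/[CH:2]=[CH2:5].COC(=O)[C:6](F)=[CH2:9]>>COC(=O)[C@@:6]1(F)[C@H:7](Cl)[CH:8]=[CH:2][CH2:5][CH2:9]1`

`Cl/[CH:7]=[CH:8]/[CH:2]=[CH2:5].COC(=O)[C:6](Cl)=[CH2:9]>>COC(=O)[C@@:6]1(Cl)[C@H:7](Cl)[CH:8]=[CH:2][CH2:5][CH2:9]1`

The two reactions drawn here belong to one class: read from left to right, each is a Diels-Alder reaction.

The fluoro member and the chloro member use one and the same diene: an open chain of four carbons with the double bonds C8-C7 and C5-C2, linked by the single bond C2-C8. Chlorine sits on C7, and C5 is a methylene end. The dienophile of each member has the double bond C9-C6, where C9 is a methylene end and C6 carries a methyl ester group and one halogen atom. In both reactions, the new bonds C5-C9 and C7-C6 form. C2-C8 rises to a double bond, while C5-C2, C8-C7 and C9-C6 each drop to a single bond. No bond is lost outright, and no atom leaves either molecule. The one group that is changed is the halogen on C6: fluorine in the fluoro member, chlorine in the chloro member. It sits directly on a reacting atom, one end of the new bond C7-C6. Each product is a cyclohexene whose ring runs C6, C7, C8, C2, C5, C9. In it, C7 holds the chlorine of the diene, C6 holds the ester group and the halogen, and C5 and C9 are ring methylene groups.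

At 1.0 kcal/mol or less a gap counts as too close to call; one set of geometries, from B3LYP-D3(BJ)/def2-SVP, serves both kinds of energy, and the harmonic frequencies come from there too; the numbers compared are barriers at B3LYP-D3(BJ)/def2-SVP in the gas phase; the two barriers have the same kind of zero: the separated molecules; 298.15 K and 1 atm, ideal gas, are the conditions of the free energies; the free energy, unlike the electronic energy, counts that two separate molecules give up free motion to reach one saddle point.

The barriers in electronic energy are 10.7 kcal/mol for the fluoro member and 8.2 kcal/mol for the chloro member; between the two lies a gap of 2.5 kcal/mol, the chloro member being the lower.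

In free energy one finds a barrier of 26.0 kcal/mol for the fluoro member and of 23.6 kcal/mol for the chloro member; the chloro member's is the lower by 2.4 kcal/mol.

The barriers move by +15.3 kcal/mol for the fluoro member and by +15.4 kcal/mol for the chloro member between electronic energy and free energy; taken as the chloro member's barrier less the fluoro member's, the gap is -2.5 kcal/mol in electronic energy and -2.4 kcal/mol in free energy, a move of 0.1 kcal/mol.

For the 3,505 pairs counted in this class, which 3,749 reactions make up, by size, the median move is 15.0 kcal/mol for a barrier and 0.3 kcal/mol for a gap, and eight gaps of ten move by 0.7 kcal/mol or less; counted over the 2,051 pairs whose gap is called in electronic energy: the same order in free energy in 1,832, the other order in 1, too close to call in 218; this pair is one of those counted.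

When a further pair of the class is taken up, carry the gap over from electronic energy to free energy unchanged and allow 0.7 kcal/mol, which covers eight cases of ten; against a gap's 0.3 kcal/mol, a barrier's own median move is 15.0 kcal/mol: twice as much or more; what is counted is what the change of the kind of energy does to a pair's gap, not the error of the harmonic treatment.

For this pair the gap's move is 0.1 kcal/mol: within the 0.7 kcal/mol that covers eight cases of ten; the chloro member has the lower barrier in electronic energy and in free energy alike: the order holds.

How often such an estimate holds was counted on some computed cases of the class; for further cases it may hold less often.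

The electronic barriers are better taken from ωB97M-V/def2-TZVP, which on the same geometries gives 18.3 kcal/mol for the fluoro member and 16.4 kcal/mol for the chloro member.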